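In `O=[c:7]1[o:8][n:2][c:4](-[c:5]2ccco2)[o:1]1>>O=[C:7]=[O:8].c1co[c:5]([N:2]=[C:4]=[O:1])c1`, C5-N2 has to form, and C5-C4, N2-O8 and C7-O1 have to break. The step drawn here, read from left to right, is a loss of carbon dioxide from a dioxazolone to an isocyanate (the Lossen type).

The reactant `O=[c:7]1[o:8][n:2][c:4](-[c:5]2ccco2)[o:1]1` is a five-membered ring whose atoms run C7, O8, N2, C4, O1 and back to C7. C4 and C7 are its two carbons, and O1 is the oxygen they share. C7 is the carbonyl carbon of the ring: it bears an unlabelled oxygen outside the ring and is bonded to both ring oxygens, O8 and O1. O8 stands between C7 and N2. N2 carries no substituent, and its two neighbours are O8 and C4. C4 is the one ring atom with a substituent, a furan ring attached through C5. C5 is the furan carbon next to the furan oxygen, and its other neighbour in that ring is a carbon bearing hydrogen. The furan ring carries no further group.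

Each of the four bonds that form or break has at least one end in the ring of the reactant. Taken bond by bond, the account runs as follows. C7-O1 breaks and N2-O8 breaks, and these two cuts open the ring into two fragments: C7 with O8 and the carbonyl oxygen on one side, and N2, C4 and O1 on the other. In the first fragment O8-C7 rises to a double bond, and this fragment leaves as `O=[C:7]=[O:8]`, with the unlabelled oxygen still on C7. In the second fragment C4-O1 rises to a double bond. C5-C4 breaks, which takes the furan ring off C4, and C5-N2 forms, which puts the same ring on N2. At C5 the neighbour outside the furan ring changes from a carbon to a nitrogen, and the furan oxygen beside C5 stays in place. The sequence of this account is one of description: the drawn structures fix the bonds at each end of the step and give no timing for them. The product that carries the furan ring is `[O:1]=[C:4]=[N:2][c:5]1ccco1`, in which C5 is bonded to N2, N2 to C4 and C4 to O1.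

A bond's progress is the share made of its change in Wiberg bond order from end to end of the path; the energies, electronic, in the gas phase, at B3LYP-D3(BJ)/def2-SVP, count from the minimum at the reactant end of the path. 39.7 kcal/mol is the barrier, -46.9 kcal/mol the reaction energy. The saddle point in numbers: C5-N2 2.09 Å (bond order 0.21), C5-C4 1.49 Å (bond order 0.89), N2-O8 1.93 Å (bond order 0.36) and C7-O1 2.02 Å (bond order 0.26). 43%: so far, on the mean, the four forming and breaking bonds have come at the saddle point; over 65 steps of the class, computed alike, the median is 45%, and the middle eight tenths run from 44% to 46%: this step lies at the lower edge of that span, within a point of its end. Halved at the median of their reaction energies, -46.0 kcal/mol, these steps show a median of 45% at the saddle points of the more downhill half and of 46% in the other half: within a point of each other: in this class the two halves do not part; this step is of the more downhill half. Beside two other classes computed alike, from the most downhill on, each with its median reaction energy and the median of how far the bonds have come at its saddle points: this step's class, 65 steps: -46.0 kcal/mol, 45%; a four-electron ring opening of a 2H-oxete, 209 steps: -27.6 kcal/mol, 48%; a [2+2] cycloreversion of a beta-lactone to a ketene and a carbonyl compound, 143 steps: +25.4 kcal/mol, 62%. On a next step of this step's class allow for one point to either side of the class's median: eight of ten or more of its steps lie within that.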